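I read the drawing first: `Cc1ccc(C[S:5]C)cc1.C#C[CH2:9][Br:8]>>C#C[CH2:9][S@@+:5](C)Cc1ccc(C)cc1.[Br-:8]`. S5 is a neutral sulfur with two carbon groups on it. One is a methyl group. The other is a benzyl arm, and its ring carries a methyl group opposite the methylene link. C9 is a methylene carbon. It holds Br8 on one side and the ethynyl group on the other, so the triple bond stands right next to the reacting carbon. The alkyne end carries a single hydrogen.

Now the change. S5-C9 forms and C9-Br8 breaks. The bonds of the ring and the triple bond stay as drawn. Two neutral partners go in. A sulfur with three carbon groups and a positive charge comes out, beside a bromide anion. I commit to that reading and name the step.

As drawn, from left to right, this step is a bimolecular alkylation of a sulfide by an alkyl halide to a sulfonium salt.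

What would one expect from the drawing alone? The forecaster judged the sulfur accessible because the methyl group was small. The forecaster reasoned that the triple bond beside C9 would spread the partial positive charge of the transition state. The forecaster thought that bromide would be a good leaving group. The barrier should then be lower than for an unactivated primary bromide. It should still stay above that of an allylic or benzylic system. For the far end of the path, the forecaster argued that the ion pair would gain solvation and lose the covalent carbon-bromine bond. The forecaster concluded that the step should be mildly favourable from the complex.

How high is the climb? I need a fixed convention to answer that. The level is ωB97M-V/def2-TZVP//B3LYP-D3(BJ)/ma-def2-SVP (with p functions on hydrogen) in a conductor-like polarizable continuum model of acetonitrile and the energies are given in electronic energy, unless something else is named; a barrier is counted from the complex of the two partners; the geometries were optimised in that medium too.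

I begin with the bare electronic number. The calculation finds a barrier in electronic energy above the complex of the two partners at ωB97M-V/def2-TZVP//B3LYP-D3(BJ)/ma-def2-SVP (with p functions on hydrogen) in a conductor-like polarizable continuum model of acetonitrile that comes to 19.2 kcal/mol.

The blind forecast of 17.0 kcal/mol for the barrier in electronic energy above the complex of the two partners at ωB97M-V/def2-TZVP//B3LYP-D3(BJ)/ma-def2-SVP (with p functions on hydrogen) in a conductor-like polarizable continuum model of acetonitrile was 2.2 kcal/mol too low.

That is one number for this saddle point, and I can quote others. I go through the kinds of energy one at a time. With the zero-point term counted in, I reach a barrier in electronic energy with zero-point energy above the complex of the two partners at ωB97M-V/def2-TZVP//B3LYP-D3(BJ)/ma-def2-SVP (with p functions on hydrogen) in a conductor-like polarizable continuum model of acetonitrile that comes to 18.8 kcal/mol.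

The enthalpy of activation is the difference in heat content between the saddle point and the complex, vibrational and thermal energy included. For this step I write down a barrier in enthalpy above the complex of the two partners at ωB97M-V/def2-TZVP//B3LYP-D3(BJ)/ma-def2-SVP (with p functions on hydrogen) in a conductor-like polarizable continuum model of acetonitrile that comes to 18.2 kcal/mol.

The harmonic treatment yields a barrier in free energy (harmonic, 1 atm) above the complex of the two partners at ωB97M-V/def2-TZVP//B3LYP-D3(BJ)/ma-def2-SVP (with p functions on hydrogen) in a conductor-like polarizable continuum model of acetonitrile that comes to 22.5 kcal/mol. I switch the standard state and note a barrier in free energy (harmonic, 1 M) above the complex of the two partners at ωB97M-V/def2-TZVP//B3LYP-D3(BJ)/ma-def2-SVP (with p functions on hydrogen) in a conductor-like polarizable continuum model of acetonitrile that comes to 22.5 kcal/mol.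

The low modes are the next thing to settle. Their treatment gives a barrier in free energy (low modes after Grimme, 1 atm) above the complex of the two partners at ωB97M-V/def2-TZVP//B3LYP-D3(BJ)/ma-def2-SVP (with p functions on hydrogen) in a conductor-like polarizable continuum model of acetonitrile that comes to 20.5 kcal/mol. With the other standard state I arrive at a barrier in free energy (low modes after Grimme, 1 M) above the complex of the two partners at ωB97M-V/def2-TZVP//B3LYP-D3(BJ)/ma-def2-SVP (with p functions on hydrogen) in a conductor-like polarizable continuum model of acetonitrile that comes to 20.5 kcal/mol.

That finishes the kinds of energy. The functional is the other thing I can vary. I keep the geometries fixed and go across the methods.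

Keeping the structures of the saddle point and of the minima on both sides as B3LYP-D3(BJ)/ma-def2-SVP (with p functions on hydrogen) gave them, the barrier in electronic energy above the complex of the two partners in a conductor-like polarizable continuum model of acetonitrile is 10.8 kcal/mol at B3LYP-D3(BJ)/ma-def2-SVP (with p functions on hydrogen), 18.3 kcal/mol at M06-2X/def2-TZVP, 19.3 kcal/mol at ωB97X-D/def2-TZVP and 19.2 kcal/mol at ωB97M-V/def2-TZVP.

One question remains: where does the step lead? Once Br8 has gone, the path ends at the sulfonium salt.

The computed path has a reaction energy of -10.9 kcal/mol in electronic energy between the minima at the two ends of the path at ωB97M-V/def2-TZVP//B3LYP-D3(BJ)/ma-def2-SVP (with p functions on hydrogen) in a conductor-like polarizable continuum model of acetonitrile.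

The geometry's own method has a reaction energy of -11.1 kcal/mol in electronic energy between the minima at the two ends of the path at B3LYP-D3(BJ)/ma-def2-SVP (with p functions on hydrogen) in a conductor-like polarizable continuum model of acetonitrile.

For the end of the path, the blind forecast of -5.0 kcal/mol for the reaction energy in electronic energy between the minima at the two ends of the path at ωB97M-V/def2-TZVP//B3LYP-D3(BJ)/ma-def2-SVP (with p functions on hydrogen) in a conductor-like polarizable continuum model of acetonitrile was 5.9 kcal/mol too high.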